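Notes to self on a ring closure. What the forecaster could see: the two structures, the list of changing bonds, the level and the medium. What it could not see: any number from the calculation. The step as drawn is `[H]/N=[C:9](\[C:5](C)=[C:8](C)C)[NH:6]C>>[H]/N=[C:9]1\[C-:5](C)[C:8](C)(C)[N@H+:6]1C`.

Reading the left side: C9 carries the doubly bonded nitrogen, N6 and C5. N6 bears a hydrogen and a methyl group. C5 bears one methyl group and is double-bonded to C8, which bears two methyl groups. On the right side N6-C8 is a new bond, so the atoms N6, C9, C5 and C8 make a four-membered ring. C5-C8 drops to a single bond. As drawn, the right side has a formal negative charge on C5 and a formal positive charge on N6, and N6 keeps its hydrogen.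

The forecaster reasoned that the lone pair on N6 would attack C8. It thought a four-membered closure onto a trigonal carbon would be costly, with N6 tethered to C5 through C9 alone. The forecaster argued that C8 should be a poor electrophile with its two methyl groups. The forecaster assumed that C9 would be only a weak sink for the negative charge on C5. It judged that separating charges with no solvent around would be penalised strongly. The forecaster inferred a product lying high above the reactant, and it expected a transition state close to that product. It concluded that the barrier would be high and the transition state late, with the new bond already largely formed and N6-C8 only moderately stretched past a normal single bond.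

Now the path itself. The path has a single stage, with a single imaginary frequency of 480i cm-1.

Start with the new bond. The optimised geometry has an N6-C8 distance of 1.94 Å at the transition state. The forecast of 1.95 Å for N6-C8 is 0.01 Å longer than the calculated value and counts as a hit. The path closes with an N6-C8 distance of 1.55 Å at the product end of the path.

Next, the electronic bookkeeping. Charges are IAO charges and bond orders are Wiberg bond orders in the IAO basis, at B3LYP-D3(BJ)/def2-SVP. The forming bond comes in as N6-C8 with a bond order of 0.51 at the transition state, and N6-C8 stands at 58% of its change in bond order. The other three bonds come in as C5-C8 with a bond order of 1.20, C9-C5 with a bond order of 1.31 and N6-C9 with a bond order of 0.89. The blind forecast that the transition state would be late does not hold: the saddle point is central.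

Energies come now. Unless something else is named, an energy here is an electronic energy at M06-2X/def2-TZVP on geometries from B3LYP-D3(BJ)/def2-SVP in the gas phase, and a barrier is counted from the minimum at the reactant end of the path. For the ring closure as drawn, the calculation arrives at a reaction energy in electronic energy between the minima at the two ends of the path at M06-2X/def2-TZVP//B3LYP-D3(BJ)/def2-SVP in the gas phase that comes to 41.9 kcal/mol.

The climb is the remaining question. Keeping the structures of the saddle point and of the minima on both sides as B3LYP-D3(BJ)/def2-SVP gave them, the barrier in electronic energy above the minimum at the reactant end of the path in the gas phase is 55.9 kcal/mol at B3LYP-D3(BJ)/def2-SVP, 57.2 kcal/mol at ωB97M-V/def2-TZVP and 58.2 kcal/mol at M06-2X/def2-TZVP. The blind forecast of 48.0 kcal/mol for the barrier in electronic energy above the minimum at the reactant end of the path at M06-2X/def2-TZVP//B3LYP-D3(BJ)/def2-SVP in the gas phase lies 10.2 kcal/mol under the calculated value.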